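B: How high is the barrier in `FC(F)(F)c1ccc(C(=O)Nc2n[nH][c:4]([O-:1])c2NC(=O)c2ccc(C(F)(F)F)cc2)cc1.[CH3:5][Br:7]>>N(C(=O)c1ccc(cc1)C(F)(F)F)c1[c:4]([O:1][CH3:5])[nH]nc1NC(c1ccc(cc1)C(F)(F)F)=O.[Br-:7]`?

A: The drawing shows a substitution of halide by an aryloxide.

B: Read the structures before any number. Which bonds must change?

A: Two bonds are drawn as changing: O1-C5 forms and C5-Br7 breaks. On the right, Br7 stands alone as bromide and O1 carries C5 as a methyl group.

B: What sits around the reacting atoms?

A: The substrate holds a five-membered ring with two adjacent nitrogens. O1 carries the formal negative charge and is bonded to C4, a member of that ring. One neighbour of C4 is a ring nitrogen bearing hydrogen; the other is a ring carbon bearing an amide nitrogen. A second amide nitrogen sits on the remaining ring carbon, and each amide carries a phenyl ring with a trifluoromethyl group. In the bromomethane, C5 bears three hydrogens and Br7.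

B: How stretched is C5-Br7 at the saddle point, and how close is O1?

A: The reference lengths are C5-Br7 at 1.96 Å at the reactant end of the path and O1-C5 at 1.43 Å at the product end of the path. The saddle point shows lengths of 2.00 Å for O1-C5 and 2.37 Å for C5-Br7 in the transition state.

B: Does O1 meet C5 on the side opposite Br7?

A: The geometry there has an angle O1-C5-Br7 of 179° in the transition structure. For the bonding itself, charges and Wiberg bond orders stem from GFN2-xTB.

B: What are the bond orders of the two reacting bonds?

A: The calculation yields O1-C5 with a bond order of 0.33 in the transition state and C5-Br7 with a bond order of 0.58.

B: And C4-O1, the bond that holds O1 to the ring?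

A: The optimised structure has C4-O1 with a bond order of 1.33.

B: Which partner gives electrons?

A: The substrate has given up charge at the saddle point, and the bromomethane has taken up charge at the transition state.

B: Now the question we opened with.

A: Both energies and geometries come from OrbMol v2, which is a neural network potential. For the energies, the measure is gas-phase electronic energy, from the complex of the two partners, except where stated. For this step the computation finds a 14.6 kcal/mol barrier. The path began from a single starting conformer. The potential imitates ωB97M-V/def2-TZVPD.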